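`N1(CCN(Cc2[c:5]([n:2](-[c:4]3[cH:11]cc(Cl)c[c:1]3[Cl:6])[c:10](-[c:7]3[cH:8]cc(F)cc3)[cH:12]2)[CH3:3])CC1)C`

Start at the methyl group on the far nitrogen of the piperazine ring and walk across that ring to its other nitrogen. A methylene link leads from there onto a pyrrole carbon that sits between C5 and C12. Step along to C5 and on to N2, the pyrrole nitrogen, and you reach the bond that matters, N2-C4, which carries a phenyl ring with a chlorine opposite C4. A fluorophenyl ring hangs further round the pyrrole, its fluorine opposite C7. What happens here is a rotation around the bond linking two aromatic rings, through the flat form. Of the four atoms beside the axis, C10 bears an aryl ring, C5 bears a methyl group, C11 bears a hydrogen and C1 bears a chlorine. The origin of the energies and coordinates is OrbMol v2, a neural network potential. In the flat form C5 lines up with C11, and C10 with C1. Only this passage was computed, not the one that brings C5 past C1.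

The forecaster reasoned from the drawing alone. The forecaster placed the rings almost at right angles at the start, judging any conjugation across N2-C4 weak against the crowding around the axis, and allowed a small departure as the fluorophenyl ring leaned against the face of the chlorinated ring. In the flat form the methyl on C5 would meet the hydrogen on C11, a modest clash, while the chlorine on C1 against the aryl group on C10 looked like the serious contact. That aryl group, the forecaster noted, could turn to present its thin face to the chlorine and could bend away in the plane, and the pyrrole ring spreads its substituents wide, which would ease matters. Bending at N2 and C4 would push the chlorine out of plane and buckle the rings, leaving the crest not perfectly flat. Altogether the forecaster expected a substantial barrier, the kind an ortho chlorine meets passing a substituted flank, yet short of stable atropisomerism.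

Here is what the calculation gave, point by point along the path. Keep the drawing beside you for the labels that follow. Begin with the hinge itself. The angle between the two ring planes goes from about 80° in the first minimum to 14° in the transition state and to about 70° in the second minimum. On the twist at the start the forecaster named 78°, which is about 2° too narrow. The torsion C5-N2-C4-C1 measures -175° at the saddle. The angle C5-N2-C4 is 123° in the first minimum, 121° at the saddle and 124° in the second minimum. Now look at the rims of the passing rings. On the edge where C5 faces C11, the closest contact at the transition state is H3···H11 at 1.92 Å. Where C10 passes C1, C7···Cl6 closes to 2.86 Å in the transition state. C10-C7 turns as well on the way. Turn next to the cost of the crossing. Barriers count from the starting minimum, as gas-phase electronic energy, unless noted. The path demands a climb of 31.4 kcal/mol in electronic energy to the saddle point, and it carries a free energy barrier of 33.3 kcal/mol at 298 K (low modes treated after Grimme). The path was traced from one starting conformer. For the barrier in electronic energy the guess came to 19.0 kcal/mol, 12.4 kcal/mol too low. The potential was trained to match ωB97M-V with def2-TZVPD. Last, set the ends of the path side by side. End minus start comes to 0.4 kcal/mol in electronic energy, and the two count as level. In free energy at 298 K the end lies at 0.4 kcal/mol against the start.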